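`C[S:6](C)=O.Fc1c(F)c(F)c([C:5](=[O:2])[O:3][OH:7])c(F)c1F`

Trust nothing but the drawing, at least to begin with. On one side stands a sulfur atom, S6, with two methyl groups and one oxygen on it. On the other stands a peracid whose carbon C5 sits on a six-membered ring with five fluorine atoms. The reaction as drawn is `C[S:6](C)=O.Fc1c(F)c(F)c([C:5](=[O:2])[O:3][OH:7])c(F)c1F>>C[S:6](C)(=O)=[O:7].Fc1c(F)c(F)c([C:5]([OH:2])=[O:3])c(F)c1F`.

As drawn, from left to right, this step is an oxidation of a sulfoxide to a sulfone by a peracid.

Now check the labels atom by atom. On the left, C5 carries O2 by a double bond and O3 by a single bond, O3 is joined to O7, and O7 carries H7. On the right, S6 holds O7 and the former H7 sits on O2. So two bonds form, S6-O7 and H7-O2, and two break, O7-H7 and O7-O3. As drawn, C5-O2 drops to a single bond and O3-C5 rises to a double bond. O7 is the atom to keep an eye on: it starts with O3 and H7 as neighbours and finishes on S6.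

Numbers need their terms stated. The level is B3LYP-D3(BJ)/def2-SVP in the gas phase and the energies are given in electronic energy, unless something else is named; a barrier is counted from the complex of the two partners. Bond orders are Wiberg bond orders in the IAO basis and charges are IAO charges.

How far does S6 stand from O7, and H7 from O2, near the opening of the stretch? At 1% of the stretch of the path in which the bonds change the electronic energy at B3LYP-D3(BJ)/def2-SVP in the gas phase is 5.9 kcal/mol above the complex of the two partners, with S6-O7 at 2.45 Å (bond order 0.08), H7-O2 at 1.80 Å (0.08), O7-H7 at 0.99 Å (0.76), O7-O3 at 1.47 Å (0.88).

How high is the barrier, then? The calculation gives a 10.5 kcal/mol barrier in electronic energy above the complex of the two partners at B3LYP-D3(BJ)/def2-SVP in the gas phase. Beside it stands an 18.1 kcal/mol barrier in electronic energy above the complex of the two partners at ωB97M-V/def2-TZVP//B3LYP-D3(BJ)/def2-SVP in the gas phase.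

Where does the transition state lie on the stretch? The transition state comes at 34% of the stretch of the path in which the bonds change.

And how far have the bonds come by then, on average? Judged by how far the bond changes have come at the transition state, 22% on average (under 40% early, over 60% late), the transition state is early; the per cent of the stretch says where it lies on the way, which is another measure. The path has a single stage.

Do the bonds change together or one after the other? Along the path S6-O7 lags behind O7-O3, and along the path S6-O7 changes before H7-O2.

Is that order only a matter of the whole path, or does it stand at the transition state too? At the transition state, S6-O7 is less advanced than O7-O3.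

At which point of the stretch does each of those two bonds reach its midpoint? O7-O3 is half changed at 38% of the stretch of the path in which the bonds change, and S6-O7 is half changed at 58% of that stretch.

Do the two bonds at H7 part company, or do they go as a pair? Along the path H7-O2 and O7-H7 change together.

What remains of O7-O3 further along, and has H7 left O7 yet? At 48% of the stretch of the path in which the bonds change the electronic energy at B3LYP-D3(BJ)/def2-SVP in the gas phase is 9.4 kcal/mol above the complex of the two partners, with S6-O7 at 2.01 Å (bond order 0.44), H7-O2 at 1.73 Å (0.13), O7-H7 at 1.01 Å (0.73), O7-O3 at 1.91 Å (0.38). At 48% of that stretch the path is not yet at its end: the energy there lies 78.0 kcal/mol above the minimum at the product end of the path. The computed step has a reaction energy of -68.6 kcal/mol in electronic energy between the minima at the two ends of the path at B3LYP-D3(BJ)/def2-SVP in the gas phase. Oxidised sulfur needs a larger basis than def2-SVP. B3LYP-D3(BJ)/def2-SVP puts this step's reaction energy too high: on the same geometries ωB97M-V/def2-TZVP gives -83.2 kcal/mol.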